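Student: How high is the barrier of this step, and how far does the number differ from one level of theory to the next?

Tutor: Let us start with the structures, `c1ccc([C:6]#[N+:5][S-:3])cc1.CC[C:7]#[CH:8]>>CC[c:7]1[c:6](-c2ccccc2)[n:5][s:3][cH:8]1`. On the left molecule a phenyl ring sits on C6, C6 is joined to N5 by a triple bond, and S3 stands on N5, with the formal positive charge on N5 and the formal negative charge on S3. On the right molecule C7 and C8 share a triple bond; an ethyl group sits on C7, and C8 carries a hydrogen. Two bonds form, C6-C7 and S3-C8. That closes a five-membered ring of S3, N5, C6, C7 and C8, with the phenyl ring and the ethyl group on neighbouring ring atoms.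

The step drawn here, read from left to right, is a 1,3-dipolar cycloaddition of a nitrile sulfide to an alkyne.

The saddle point and the minima on both sides were optimised at B3LYP-D3(BJ)/def2-SVP, and every other level here is a single point on those geometries. So three questions are open. How high is the barrier at each level? What does the reaction energy come to? How large is each shift against the geometry's own level?

Energies are given in electronic energy at B3LYP-D3(BJ)/def2-SVP in the gas phase and a barrier is counted from the separated molecules, unless something else is named. The step has a 9.1 kcal/mol barrier in electronic energy above the separated molecules at B3LYP-D3(BJ)/def2-SVP in the gas phase. Now take the single points one after another. The first yields a 17.3 kcal/mol barrier in electronic energy above the separated molecules at B3LYP/6-31G(d)//B3LYP-D3(BJ)/def2-SVP in the gas phase. A second basis set with that same functional yields a 17.5 kcal/mol barrier in electronic energy above the separated molecules at B3LYP/def2-SVP//B3LYP-D3(BJ)/def2-SVP in the gas phase. Next, a different functional comes out with a 14.8 kcal/mol barrier in electronic energy above the separated molecules at M06-2X/def2-TZVP//B3LYP-D3(BJ)/def2-SVP in the gas phase. One further functional has two basis sets, and the first of them yields a 13.9 kcal/mol barrier in electronic energy above the separated molecules at ωB97X-D/6-311+G(d,p)//B3LYP-D3(BJ)/def2-SVP in the gas phase. The second yields a 14.7 kcal/mol barrier in electronic energy above the separated molecules at ωB97X-D/def2-TZVP//B3LYP-D3(BJ)/def2-SVP in the gas phase.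

Now the two ends of the step, with the levels in the same order. The geometry's own level has a -76.8 kcal/mol reaction energy in electronic energy between the separate, relaxed molecules of the two sides at B3LYP-D3(BJ)/def2-SVP in the gas phase. The first pair of single points has a -68.9 kcal/mol reaction energy in electronic energy between the separate, relaxed molecules of the two sides at B3LYP/6-31G(d)//B3LYP-D3(BJ)/def2-SVP in the gas phase and a -68.0 kcal/mol reaction energy in electronic energy between the separate, relaxed molecules of the two sides at B3LYP/def2-SVP//B3LYP-D3(BJ)/def2-SVP in the gas phase. The next single point has a -77.0 kcal/mol reaction energy in electronic energy between the separate, relaxed molecules of the two sides at M06-2X/def2-TZVP//B3LYP-D3(BJ)/def2-SVP in the gas phase. The remaining pair has a -79.6 kcal/mol reaction energy in electronic energy between the separate, relaxed molecules of the two sides at ωB97X-D/6-311+G(d,p)//B3LYP-D3(BJ)/def2-SVP in the gas phase and a -81.9 kcal/mol reaction energy in electronic energy between the separate, relaxed molecules of the two sides at ωB97X-D/def2-TZVP//B3LYP-D3(BJ)/def2-SVP in the gas phase.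

That leaves the shifts. For the first single point, in electronic energy in the gas phase, the change from B3LYP-D3(BJ)/def2-SVP to B3LYP/6-31G(d)//B3LYP-D3(BJ)/def2-SVP raises the barrier, counted from the separated molecules, by 8.2 kcal/mol. Turning to the dispersion term in the geometry's own level, at B3LYP-D3(BJ)/def2-SVP, in electronic energy, the D3(BJ) dispersion term lowers the barrier, counted from the separated molecules, by 8.4 kcal/mol. For the next functional, in electronic energy in the gas phase, the change from B3LYP-D3(BJ)/def2-SVP to M06-2X/def2-TZVP//B3LYP-D3(BJ)/def2-SVP raises the barrier, counted from the separated molecules, by 5.7 kcal/mol. With the first basis set of the remaining functional, in electronic energy in the gas phase, the change from B3LYP-D3(BJ)/def2-SVP to ωB97X-D/6-311+G(d,p)//B3LYP-D3(BJ)/def2-SVP raises the barrier, counted from the separated molecules, by 4.8 kcal/mol. With its second, in electronic energy in the gas phase, the change from B3LYP-D3(BJ)/def2-SVP to ωB97X-D/def2-TZVP//B3LYP-D3(BJ)/def2-SVP raises the barrier, counted from the separated molecules, by 5.6 kcal/mol.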